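`COc1ccc([C:6]2=[C:5](C)[CH2:9][S@:8](=O)[O:7][CH2:1]2)cc1>>COc1ccc([C:6]([C:5](C)=[CH2:9])=[CH2:1])cc1.O=[S:8]=[O:7]`

`C[C:5]1=[C:6](c2c(F)c(F)c(F)c(F)c2F)[CH2:1][O:7][S@:8](=O)[CH2:9]1>>C[C:5]([C:6](c1c(F)c(F)c(F)c(F)c1F)=[CH2:1])=[CH2:9].O=[S:8]=[O:7]`

The two reactions drawn here belong to one class: read from left to right, each is a retro-hetero-Diels-Alder loss of sulfur dioxide from a sultine to a diene.

Both reactions start from the same ring of six atoms, drawn in the sequence C1, O7, S8, C9, C5, C6, with C6 joined back to C1. In each, S8 carries a second oxygen outside the ring, C5 carries a methyl group, and C5 and C6 share the one carbon-carbon double bond of the ring. The bond changes are also shared. Two bonds break, C9-S8 and C1-O7, and no bond forms between atoms that were previously unconnected. C9-C5 rises to a double bond, C6-C1 rises to a double bond, O7-S8 rises to a double bond, and C5-C6 drops to a single bond.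

The one group that is changed stands on C6, an atom that keeps all its neighbours while its bonds to C5 and C1 change order; C1, next to it, loses its bond to O7. In the 4-methoxyphenyl member this group is a benzene ring with a methoxy group at the position opposite the attachment to C6. In the pentafluorophenyl member, fluorine occupies each of the five remaining ring positions. Each member gives sulfur dioxide, made up of S8 and its two oxygens, and an open-chain diene running C1, C6, C5, C9, which carries the methyl group on C5 and the aryl group on C6.

The geometries come from the gas phase for both media; two barriers that lie 1.0 kcal/mol or less apart count as too close to call; a barrier means, for both members, the height above the reactant at its lowest located minimum; electronic energy and the level B3LYP-D3(BJ)/def2-SVP apply to every barrier here.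

In the gas phase the calculation gives 18.0 kcal/mol for the 4-methoxyphenyl member and 20.5 kcal/mol for the pentafluorophenyl member, a gap of 2.5 kcal/mol with the 4-methoxyphenyl member as the lower.

The 4-methoxyphenyl member comes to a barrier of 18.4 kcal/mol in a conductor-like polarizable continuum model of toluene, the pentafluorophenyl member to one of 20.6 kcal/mol, a gap of 2.2 kcal/mol with the 4-methoxyphenyl member as the lower.

The change from the gas phase to the conductor-like model of toluene moves the 4-methoxyphenyl member's barrier by +0.4 kcal/mol and the pentafluorophenyl member's by +0.1 kcal/mol; the gap between the two, counted as the pentafluorophenyl member's barrier less the 4-methoxyphenyl member's, changes from +2.5 kcal/mol to +2.2 kcal/mol, by 0.3 kcal/mol.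

For the 289 pairs counted in this class, which 249 reactions make up, 0.3 kcal/mol is the median size of a barrier's move and 0.2 kcal/mol that of a gap's; eight of ten gaps move by 0.5 kcal/mol or less; 148 of the pairs have a gap that is called in the gas phase: in the conductor-like model of toluene the order is kept in 138 of these, turned round in none and too close to call in 10; the count takes in this pair too.

As for a further pair of this class, the gap in the conductor-like model of toluene is usually found within 0.5 kcal/mol of the gap in the gas phase; against a gap's 0.2 kcal/mol, a barrier's own median move is 0.3 kcal/mol: more, but not twice as much; none of these numbers says how accurate the continuum model is.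

With 0.3 kcal/mol, the move of this pair's gap lies within the allowance of 0.5 kcal/mol; and the order stands: the lower barrier is the 4-methoxyphenyl member's in the gas phase and in the conductor-like model of toluene.

How often such an estimate holds was counted on some computed cases of the class; for further cases it may hold less often.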